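The forecaster's first thought, looking at `C[C:6]1=[N:9]C[CH:1](O)N1` next to `C[C:6]1=[NH+][C-:1](O)C[NH:9]1`, would be about distance within the ring. Let us draw it as we go. We have a ring of five atoms. C1 carries a hydroxyl group and H1, and on one side it is bonded to the ring nitrogen that bears a hydrogen. On the other side of C1 sits a methylene carbon, and that carbon is bonded to N9. N9 is drawn with a double bond to C6, and C6 carries the methyl group. What has to happen is plain from the two drawings: C1-H1 breaks and N9-H1 forms, and as drawn the product has a negative formal charge on C1 and a positive one on the other ring nitrogen.

Now the forecast. The forecaster reasoned that H1 would have to cross over the single methylene carbon that separates C1 from N9. It pictured a transition state that would close a ring of four atoms, with H1 held between its two partners. The forecaster argued that a hydrogen migrating in this way could keep good overlap with only one terminus at a time, so that the climb should be well beyond that of an ordinary proton transfer.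

Then it looked at the far side. The forecaster thought that the negative carbon would be badly served by the lone pairs of its oxygen and nitrogen neighbours, but it was mistaken about the nitrogen, which as drawn is positively charged and has no lone pair. It reasoned that the separated charges would have nothing around them to screen them in the given medium. In the forecaster's view the cationic part might get some help from the two nitrogens flanking C6, but the carbanion would get none; that last claim is mistaken, since the adjacent iminium group stabilises the carbanion as an azomethine ylide. The forecaster concluded that the product should lie very high, and that this cost should add to the barrier. The forecaster inferred that the saddle point would look like the product. On that reasoning H1 was expected to sit already close to a normal bonding distance from N9, with the bond to C1 expected to be considerably stretched.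

So much for the whiteboard guess; let us put the calculation beside it, geometry before energy. The four reacting atoms do form a ring of four, and the path has a single stage. For reference, the calculation gives a C1-H1 distance of 1.11 Å at the reactant end of the path, and at the other side an N9-H1 distance of 1.03 Å at the product end of the path. At the saddle point it gives lengths of 1.35 Å for N9-H1 and 1.65 Å for C1-H1 at the transition state.

How far along is each bond in electronic terms? A word on definitions: by bond order is meant the Wiberg bond order in the IAO basis, by charge the IAO charge, at B3LYP-D3(BJ)/def2-SVP. The calculation gives an N9-H1 bond order of 0.48 at the transition state and a C1-H1 bond order of 0.40. Expressed as progress, N9-H1 stands at 54% of its change in bond order, and C1-H1 stands at 58% of its change in bond order. On the mean of the pair, the two forming and breaking bonds have made 56% of their change in bond order on average, and the calculation gives a synchronicity of 0.96 at the transition state. The bond next door takes part as well, with a C6-N9 bond order of 1.33 at the transition state. We can also ask what charge the migrating hydrogen carries as it crosses: the calculation gives 0.10 e on H1 at the reactant end of the path and then 0.09 e on H1 at the transition state.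

Now we need energies, and the convention goes on the board once: what follows is electronic energy at M06-2X/def2-TZVP on geometries from B3LYP-D3(BJ)/def2-SVP in the gas phase wherever nothing else is named, with each barrier counted from the minimum at the reactant end of the path. For the far minimum the calculation gives a reaction energy of 57.3 kcal/mol in electronic energy between the minima at the two ends of the path at M06-2X/def2-TZVP//B3LYP-D3(BJ)/def2-SVP in the gas phase. For the climb itself, the same saddle point gives a barrier in electronic energy above the minimum at the reactant end of the path in the gas phase of 73.5 kcal/mol at B3LYP-D3(BJ)/def2-SVP, 76.1 kcal/mol at ωB97M-V/def2-TZVP and 76.4 kcal/mol at M06-2X/def2-TZVP.

That leaves us to go through the forecast item by item. On the height of the climb, the blind forecast of 68.0 kcal/mol for the barrier in electronic energy above the minimum at the reactant end of the path at M06-2X/def2-TZVP//B3LYP-D3(BJ)/def2-SVP in the gas phase came out 8.4 kcal/mol too low. On where the saddle point lies along the path, the blind forecast that the transition state would be late does not hold: the saddle point is central. On the forming bond, the blind forecast of 1.28 Å for N9-H1 at the transition state came out 0.07 Å too short, which counts as a hit. On the breaking bond, the forecast of 1.48 Å for C1-H1 came out 0.17 Å too short.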